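Let us put the two reactions side by side on the board and read what is drawn. In the hydroxy member, `O=[CH:6][CH2:7]O.C[C:9](N)=[O:4]>>C[C@:9](N)([O:4][CH:6]=O)[CH2:7]O`, the aldehyde `O=CCO` meets the amide `CC(N)=O`. In the hydrogen member, `C[C:9](N)=[O:4].O=[CH:6][CH3:7]>>C[C:9](N)([O:4][CH:6]=O)[CH3:7]`, the amide is unchanged and the aldehyde is `[CH3:7][CH:6]=O`. The reacting atoms are four: C6, the aldehyde carbon; C7, the carbon bonded to it; C9, the amide carbon, which bears a methyl group and the amino group; and O4, the amide oxygen. Between reactants and product C7-C9 forms, C6-O4 forms and C7-C6 breaks, and the four atoms make a four-membered ring at the saddle point. The one change sits directly on C7, an atom that gives up one bond and takes on another: a hydroxy group in one member, a hydrogen in the other.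

What would we say from the structures alone? The forecaster reasoned that the whole difference should come from C7 and what it carries. It pictured the migrating carbon as depleted of electrons, and it thought that a lone pair of the neighbouring hydroxy oxygen could donate into it. It argued that the hydroxy hydrogen could also reach the amide nitrogen or the developing oxygen in the compact ring. Against this the forecaster weighed the inductive pull of the hydroxy group, and it thought that an internal contact of the same hydrogen in the aldehyde reactant would cancel part of the gain. On balance the hydroxy member was expected to have the lower barrier by a small margin, since the forecaster judged the four-centre geometry common to both members to dominate.

Now we need energies, and here energies are given in electronic energy at B3LYP-D3/TZVP in the gas phase, unless something else is named, and a barrier is counted from the separate reactants, each as the data set optimised it on its own. The energies are the RGD1 data set's own, at B3LYP-D3/TZVP; the set assigned each saddle point to its reaction with a trained classifier and reports no path followed from any of them at a DFT level; bond orders and charges are ours, at B3LYP-D3(BJ)/def2-SVP on the data set's geometries. On the two barriers: the blind forecast that the hydroxy member would have the lower barrier holds: the barrier in electronic energy at B3LYP-D3/TZVP in the gas phase (above the separate reactants, each as the data set optimised it on its own) for the hydrogen member, 66.3 kcal/mol, is higher than that for the hydroxy member, 63.5 kcal/mol. From one member to the other, the calculation gives that the barrier in electronic energy at B3LYP-D3/TZVP in the gas phase (above the separate reactants, each as the data set optimised it on its own) of the hydroxy member lies 2.8 kcal/mol below that of the hydrogen member. On the size of that gap: the blind forecast of 2.0 kcal/mol for the gap by which the hydroxy member would lie below the other, both barriers taken in electronic energy at B3LYP-D3/TZVP in the gas phase (above the separate reactants, each as the data set optimised it on its own), came out 0.8 kcal/mol too small, which counts as a hit.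

Next we look at each saddle point, and for that bond orders are Wiberg bond orders in the IAO basis, at B3LYP-D3(BJ)/def2-SVP on the data set's geometries. The group stands on C7. We ask about the bond that C7 gives up: the calculation finds that the share of its change in bond order that C7-C6 has made at the transition state of the hydrogen member, 59%, and that at the transition state of the hydroxy member, 60%, are about the same, and C7-C6 at the transition state of the hydrogen member, 2.07 Å, and that bond at the transition state of the hydroxy member, 2.08 Å, are about the same. Then the bond that C7 takes on: the share of its change in bond order that C9-C7 has made at the transition state of the hydrogen member, 30%, and the share of its change in bond order that C7-C9 has made at the transition state of the hydroxy member, 29%, are about the same, and C9-C7 at the transition state of the hydrogen member, 2.25 Å, and C7-C9 at the transition state of the hydroxy member, 2.27 Å, are about the same. Then the bond from oxygen to C6: the share of its change in bond order that C6-O4 has made at the transition state of the hydrogen member, 58%, and that at the transition state of the hydroxy member, 62%, are about the same, and C6-O4 at the transition state of the hydrogen member, 1.56 Å, and that bond at the transition state of the hydroxy member, 1.54 Å, are about the same. Within each member the calculation finds that at the transition state of the hydroxy member, C7-C9 is less advanced than C6-O4, and at the transition state of the hydrogen member, C9-C7 is less advanced than C6-O4. On position, the transition state is central in both members. What remains is the product side, where the calculation finds that the reaction energy in electronic energy at B3LYP-D3/TZVP in the gas phase (between the molecules of the two sides, each as the data set optimised it on its own) for the hydrogen member, -2.7 kcal/mol, is higher than that for the hydroxy member, -5.0 kcal/mol.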